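`C/[N:2]=[C:9](/C)[C:6](N)=[O:3]`

N2-O3 forms. That is the one new bond, and none breaks outright. I start from `C/[N:2]=[C:9](/C)[C:6](N)=[O:3]` and want `C[n:2]1[o:3][c:6](N)[c:9]1C`.

I trace the chain. N2 is doubly bonded to C9. C9 carries a methyl group and is joined to C6. C6 carries the amino group and the double bond to O3. So N2, C9, C6 and O3 stand in a row, and joining the two ends closes a ring of four atoms in the product.

The drawn bonds have to shift with it. C9-N2 drops to a single bond. C6-C9 rises to a double bond. C6-O3 drops to a single bond.

At the saddle point the reacting atoms form a ring of four atoms, the same N2, C9, C6 and O3. Nothing else in the molecule takes part.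

Now I need energies, and I fix the convention once: the level is B3LYP-D3(BJ)/def2-SVP in the gas phase and the energies are given in electronic energy, unless something else is named; a barrier is counted from the minimum at the reactant end of the path. The saddle point and the minima on both sides were optimised there. Every other level is a single point on those structures.

What is open? How high is the climb to this saddle point? How far does that number depend on the level it is quoted at? What does the dispersion term do to it?

I take the shifts one at a time, starting with the dispersion term. At B3LYP-D3(BJ)/def2-SVP, in electronic energy, the D3(BJ) dispersion term moves the barrier, counted from the minimum at the reactant end of the path, by 0.6 kcal/mol, which counts as about the same.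

Next level in the row. Set against B3LYP-D3(BJ)/def2-SVP, M06-2X/def2-TZVP//B3LYP-D3(BJ)/def2-SVP raises the barrier, counted from the minimum at the reactant end of the path, by 3.6 kcal/mol, both in electronic energy in the gas phase.

Then the remaining one. Set against B3LYP-D3(BJ)/def2-SVP, ωB97M-V/def2-TZVP//B3LYP-D3(BJ)/def2-SVP moves the barrier, counted from the minimum at the reactant end of the path, by 0.3 kcal/mol, which counts as about the same, both in electronic energy in the gas phase.

With the shifts told, I set down the barriers themselves: the barrier in electronic energy above the minimum at the reactant end of the path in the gas phase, always with the saddle point and the minima on both sides as optimised at B3LYP-D3(BJ)/def2-SVP, comes to 86.2 kcal/mol at B3LYP-D3(BJ)/def2-SVP, 85.6 kcal/mol at B3LYP/def2-SVP, 89.9 kcal/mol at M06-2X/def2-TZVP and 86.5 kcal/mol at ωB97M-V/def2-TZVP.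

What about the far end of the path, the closed ring? At the geometry's own level I find a reaction energy in electronic energy between the minima at the two ends of the path at B3LYP-D3(BJ)/def2-SVP in the gas phase that comes to 69.1 kcal/mol. Leaving the dispersion term out, the calculation has a reaction energy in electronic energy between the minima at the two ends of the path at B3LYP/def2-SVP//B3LYP-D3(BJ)/def2-SVP in the gas phase that comes to 68.0 kcal/mol. The third level in my order yields a reaction energy in electronic energy between the minima at the two ends of the path at M06-2X/def2-TZVP//B3LYP-D3(BJ)/def2-SVP in the gas phase that comes to 66.4 kcal/mol. The fourth comes with a reaction energy in electronic energy between the minima at the two ends of the path at ωB97M-V/def2-TZVP//B3LYP-D3(BJ)/def2-SVP in the gas phase that comes to 65.7 kcal/mol.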